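In `C[CH3:1].[H]/N=[CH:6]\[CH:2]=O>>C[CH2:1][CH:2]=O.N=[CH2:6]`, C1-C2 forms, H1-C6 forms, C1-H1 breaks and C2-C6 breaks. The bonds that change in this step: a carbon-carbon bond forms, a carbon-hydrogen bond forms, a carbon-carbon bond breaks and a carbon-hydrogen bond breaks; the members of its class, steps that start from two molecules, drawn from a public data set and recomputed here, share this pattern. The class takes in which changing bonds share an atom and leaves out all else in a structure; in size the members go up to 10 non-hydrogen atoms. Ethane, `C[CH3:1]`, is the first partner: C1 is one of its two methyl carbons, bonded to the other methyl carbon and to three hydrogens, of which H1 is one. The second partner, `[H]/N=[CH:6]\[CH:2]=O`, is a two-carbon chain with a heteroatom double-bonded at each end. C2 is the aldehyde carbon: it bears a doubly bonded oxygen and one hydrogen. C6 is the imine carbon: it bears a doubly bonded nitrogen and one hydrogen, and the nitrogen carries a hydrogen of its own. The two partners are uncharged as drawn, and neither holds a ring. The new C1-C2 bond gives propanal, `C[CH2:1][CH:2]=O`, where C2 bears the ethyl group, the oxygen and its hydrogen, and C1 is a methylene carbon with two hydrogens. The new H1-C6 bond gives methanimine, `[CH2:6]=N`, where C6 bears two hydrogens, the former H1 among them, and the doubly bonded nitrogen. At the saddle point, C1, H1, C6 and C2 form a ring of four atoms. The geometries come from B3LYP-D3(BJ)/def2-SVP; the barriers, electronic energies in the gas phase, count from the separated molecules. From B3LYP-D3(BJ)/def2-SVP to ωB97M-V/def2-TZVP this step's barrier goes from 75.8 kcal/mol to 78.5 kcal/mol: by +2.7 kcal/mol. For that change the class's median is +5.7 kcal/mol over 86 steps computed alike; eight of ten lie between +4.0 kcal/mol and +8.3 kcal/mol; this step lies under the lower end of that span. Take the barrier at B3LYP-D3(BJ)/def2-SVP of a next step computed alike and add the median of its class; the barrier at ωB97M-V/def2-TZVP should lie within 2.6 kcal/mol of that: in the class itself that held for eight of ten or more of the steps. For this step the sum of 75.8 kcal/mol and the median is 81.5 kcal/mol; the barrier at ωB97M-V/def2-TZVP is 78.5 kcal/mol, 3.0 kcal/mol away, outside the allowance; without the median the distance is 2.7 kcal/mol; for this one step adding the median widens the miss. This step belongs to the 86 steps counted.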